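I start with the step as drawn: `FC(F)/[C:6](=[CH:3]\COC[CH:2]=[CH2:5])[CH:1]=[CH2:8]>>FC(F)[C:6]1=[CH:1][CH2:8][CH2:5][C@@H:2]2COC[C@H:3]21`. A difluoromethyl group sits on C6. C6 is also joined to C1 and double-bonded to C3. C1 and C8 form a vinyl group on C6. So C8, C1, C6 and C3 make up the diene. C3 carries the ether arm: a methylene, an oxygen, a methylene, and then C2. C2 and C5 make up a terminal alkene at the end of that arm.

The step drawn here, read from left to right, is an intramolecular Diels-Alder reaction.

Now the bonds. Two bonds form: C3-C2 and C8-C5. C6-C1 rises to a double bond. C3-C6, C1-C8 and C2-C5 each drop to a single bond. The product has a six-membered carbocycle fused to a five-membered ring that holds the oxygen.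

What would one expect from this? The forecaster judged the alkene unactivated. It reasoned that the difluoromethyl group on C6 would give little electronic help. It expected the short ether tether to add a cost in the trans arrangement. It thought the barrier would be the ordinary price of forming the two bonds plus that cost. It reasoned that the tether would hold C3 and C2 close, so C3-C2 should change before C8-C5. It expected no intermediate, so the path should run in one stage. The forecaster thought that a moderate release of energy and no strongly polarized partner would put the transition state at the centre of the path.

Now I walk the path from the reactant end. I need my ground rules first. The level is B3LYP-D3(BJ)/def2-SVP in the gas phase, the energies are given in electronic energy and a barrier is counted from the minimum at the reactant end of the path, unless something else is named. Charges are IAO charges and bond orders are Wiberg bond orders in the IAO basis.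

The bonds to watch are C3-C2 and C8-C5. 2% into the stretch of the path in which the bonds change, the electronic energy at B3LYP-D3(BJ)/def2-SVP in the gas phase stands at 8.2 kcal/mol above the minimum at the reactant end of the path; C3-C2 is 2.58 Å long (bond order 0.07), C8-C5 is 2.86 Å long (0.06).

Where does the transition state lie? The transition state comes at 45% of the stretch of the path in which the bonds change. The blind forecast that the transition state would be central does not hold: early or late is judged here by the bond orders: on average the two forming bonds have come 33% of their way at the transition state (early under 40%, late over 60%), which makes it early; the place on the way, in per cent of the stretch, is a second measure.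

How high is the climb? The calculation puts it at a barrier of 19.2 kcal/mol in electronic energy above the minimum at the reactant end of the path at ωB97M-V/def2-TZVP//B3LYP-D3(BJ)/def2-SVP in the gas phase. Beside it stands a barrier of 15.2 kcal/mol in electronic energy above the minimum at the reactant end of the path at B3LYP-D3(BJ)/def2-SVP in the gas phase. The blind forecast of 25.0 kcal/mol for the barrier in electronic energy above the minimum at the reactant end of the path at B3LYP-D3(BJ)/def2-SVP in the gas phase lies 9.8 kcal/mol over the calculated value.

In what order do C3-C2 and C8-C5 change? C3-C2 is half changed at 55% of the stretch of the path in which the bonds change. C8-C5 is half changed at 56% of that stretch. The blind forecast that C3-C2 would change before C8-C5 along the path stays open: the calculation does not settle it.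

How many stages does the path have? The forecast that the path would run in one stage holds: the path runs in one stage.

I return to C3-C2 and C8-C5. 97% into the stretch of the path in which the bonds change, the electronic energy at B3LYP-D3(BJ)/def2-SVP in the gas phase stands at 27.1 kcal/mol below the minimum at the reactant end of the path; C3-C2 is 1.62 Å long (bond order 0.92), C8-C5 is 1.73 Å long (0.94). The path goes on beyond the point at 97% of that stretch: the energy there is still 15.4 kcal/mol above the minimum at the product end of the path. The step has a reaction energy that comes to -42.5 kcal/mol in electronic energy between the minima at the two ends of the path at B3LYP-D3(BJ)/def2-SVP in the gas phase.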